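Start with the drawing, `COC/[C:4](C)=[S+:9]/[O-:6].COC(=O)[CH:2]=[CH2:1]>>COC[C@:4]1(C)[S:9][O:6][CH2:1][C@@H:2]1C(=O)OC`, and with the groups on its reacting atoms. C4 carries a methyl group and a methoxymethyl group, and it is doubly bonded to S9, which bears O6. On the other partner, C2 carries the ester group and C1 is a methylene end.

The step drawn here, read from left to right, is a 1,3-dipolar cycloaddition of a sulfine (a thiocarbonyl oxide) to an alkene.

What must change? C4-C2 forms and O6-C1 forms. C4-S9 drops to a single bond, and C2-C1 drops to a single bond. The product has a five-membered ring made of C4, S9, O6, C1 and C2.

How high should the barrier be, and where should the step end? The forecaster reasoned that the methyl and methoxymethyl groups on C4 would push the barrier up. The forecaster expected a downhill reaction because a weak carbon-sulfur pi bond and an alkene pi bond would be traded for two sigma bonds. It reasoned that the weak sulfur-oxygen single bond of the new ring would temper that gain.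

Now you can turn to the calculation. For everything that comes next, energies are given in electronic energy at ωB97M-V/def2-TZVP//B3LYP-D3(BJ)/def2-SVP in the gas phase, unless something else is named, and a barrier is counted from the separated molecules. The calculation finds a barrier of 17.7 kcal/mol in electronic energy above the separated molecules at ωB97M-V/def2-TZVP//B3LYP-D3(BJ)/def2-SVP in the gas phase. The blind forecast of 19.0 kcal/mol for the barrier in electronic energy above the separated molecules at ωB97M-V/def2-TZVP//B3LYP-D3(BJ)/def2-SVP in the gas phase lies 1.3 kcal/mol over the calculated value and counts as a hit.

But which barrier do you mean? Keep the same saddle point and change the kind of energy, one term at a time. Zero-point energy is the vibrational energy that a molecule keeps even at the bottom of its well. Include it and you arrive at a barrier of 19.4 kcal/mol in electronic energy with zero-point energy above the separated molecules at ωB97M-V/def2-TZVP//B3LYP-D3(BJ)/def2-SVP in the gas phase.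

What about enthalpy? Here you have a barrier of 18.5 kcal/mol in enthalpy above the separated molecules at ωB97M-V/def2-TZVP//B3LYP-D3(BJ)/def2-SVP in the gas phase.

And free energy? Now you meet a barrier of 33.9 kcal/mol in free energy (harmonic, 1 atm) above the separated molecules at ωB97M-V/def2-TZVP//B3LYP-D3(BJ)/def2-SVP in the gas phase. Swap in the other treatment of the low modes and you have a barrier of 34.1 kcal/mol in free energy (low modes after Grimme, 1 atm) above the separated molecules at ωB97M-V/def2-TZVP//B3LYP-D3(BJ)/def2-SVP in the gas phase.

The standard state is the next choice. The harmonic treatment then yields a barrier of 32.0 kcal/mol in free energy (harmonic, 1 M) above the separated molecules at ωB97M-V/def2-TZVP//B3LYP-D3(BJ)/def2-SVP in the gas phase. With the low modes treated after Grimme, you reach a barrier of 32.2 kcal/mol in free energy (low modes after Grimme, 1 M) above the separated molecules at ωB97M-V/def2-TZVP//B3LYP-D3(BJ)/def2-SVP in the gas phase.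

Now return to electronic energy, and let the method vary on fixed geometries. With the saddle point and the minima on both sides kept as optimised at B3LYP-D3(BJ)/def2-SVP, the barrier in electronic energy above the separated molecules in the gas phase comes to 5.2 kcal/mol at B3LYP-D3(BJ)/def2-SVP, 10.2 kcal/mol at M06-2X/6-311+G(d,p), 15.0 kcal/mol at ωB97X-D/6-311+G(d,p), 21.9 kcal/mol at ωB97X-D/def2-TZVP and 17.7 kcal/mol at ωB97M-V/def2-TZVP.

Where does the step lead? The path ends with a reaction energy of -25.4 kcal/mol in electronic energy between the minima at the two ends of the path at ωB97M-V/def2-TZVP//B3LYP-D3(BJ)/def2-SVP in the gas phase. The two sides also show a reaction energy of -33.0 kcal/mol in electronic energy between the separate, relaxed molecules of the two sides at ωB97M-V/def2-TZVP//B3LYP-D3(BJ)/def2-SVP in the gas phase. The blind forecast of -28.0 kcal/mol for the reaction energy in electronic energy between the separate, relaxed molecules of the two sides at ωB97M-V/def2-TZVP//B3LYP-D3(BJ)/def2-SVP in the gas phase lies 5.0 kcal/mol over the calculated value.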